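`[H]/[N:7]=[C:6](\O)[N:8](C)[C:9](=O)O`

A hydroxyl group on C6, a hydrogen on N7, and on N8 both a methyl group and a carboxyl group whose carbon is C9: these stand at the reacting atoms of the reaction as drawn, `[H]/[N:7]=[C:6](\O)[N:8](C)[C:9](=O)O>>C/[N:8]=[C:6](\O)[NH:7][C:9](=O)O`. A carbon-nitrogen bond forms, a carbon-nitrogen bond breaks, a carbon-nitrogen single bond becomes a double bond and a carbon-nitrogen double bond becomes a single bond: this pattern the step shares with the other members of its class, steps that start from one molecule, all from a public data set, all recomputed at one level. The sorting looks at the changing bonds and at which of them share an atom, at nothing beyond in the molecule; the members hold up to 9 non-hydrogen atoms.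

What is the reactant? It is an open chain with C6 at its centre. C6 has a double bond to N7 and a single bond to N8. N7 stands at one end of the chain and has two neighbours, C6 and its hydrogen. N8 has three single bonds, to C6, to the methyl carbon and to C9, and it bears no hydrogen. C9 has a carbonyl oxygen and a hydroxyl oxygen beside its bond to N8.

Which bonds change? N8-C9 breaks and C9-N7 forms, so the carboxyl group passes from one nitrogen to the other. C6-N7 drops to a single bond, and N8-C6 rises to a double bond. At the saddle point C6, N7, C9 and N8 form a ring of four atoms.

What is new in the product? It is an isomer of the reactant, again an open chain. N8 now has two neighbours, C6 through its double bond and the methyl carbon. N7 now bears three single bonds, to C6, to C9 and to its hydrogen.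

The two barriers told here count from the minimum at the reactant end of the path; in this class one molecule passes through the saddle point; all at B3LYP-D3(BJ)/def2-SVP, geometries and harmonic frequencies too, as an ideal gas at 298.15 K and 1 atm. To reach a free energy of activation the electronic barrier is corrected for zero-point energy, for thermal enthalpy and, through minus the temperature times its change, for entropy. In free energy the barrier of this step reads 36.1 kcal/mol, in electronic energy 37.0 kcal/mol: they differ by the correction, -0.9 kcal/mol. Among 76 steps of this class the correction runs from -3.2 kcal/mol to -0.7 kcal/mol in four cases of five, with -1.8 kcal/mol as its median; the step told here lies inside that range. With 1.8 kcal/mol taken off, the electronic barrier met the barrier in free energy within 1.4 kcal/mol in at least four of five counted steps; the same serves for a further step of the class. The rule's answer for this step is 35.2 kcal/mol, the calculated barrier 36.1 kcal/mol; they part by 0.9 kcal/mol: inside the margin.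

How often such an estimate holds was counted on some computed cases of the class; for further cases it may hold less often.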